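Student: When this four-membered ring opens, which alkene comes with the smaller barrier, the Z or the E?

Tutor: What exactly can differ between two paths that change the same bonds? Let us start from the drawing and take it slowly. The starting structure `COC1=CC(=O)[C@@H]1C1CC1` is a four-membered ring with a ketone in it and one carbon-carbon double bond. With labels it reads `CO[C:8]1=[CH:2][C:9](=O)[C@@H:4]1C1CC1`. C9 is the carbonyl carbon, and C2 carries one hydrogen and stands between C9 and C8. C8 bears a methoxy group. C4 carries one hydrogen and a cyclopropyl group, and it is bonded to both C8 and C9. The E-alkene path starts from `CO[C:8]1=[CH:2][C:9](=O)[C@H:4]1C1CC1`, the same ring drawn with the opposite configuration at C4. The two starting structures are mirror images, and either enantiomer can take either path.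

Now the change itself: `CO[C:8]1=[CH:2][C:9](=O)[C@@H:4]1C1CC1>>CO/[C:8]([CH:2]=[C:9]=O)=[CH:4]\C1CC1`. C9-C4 breaks, and the four-membered ring is gone. C8-C4 rises to a double bond, C9-C2 rises to a double bond, and C2-C8 drops to a single bond. C9 ends up doubly bonded to both C2 and its oxygen. The methoxy group stays on C8, the cyclopropyl group stays on C4, and the three-membered ring stays closed as drawn.

Both paths change these four bonds in the same step, and both products have the same atoms linked in the same order. The fork lies at the C8-C4 double bond, where the cyclopropyl group can end up on either side. One side gives the Z-alkene `CO/C(C=C=O)=C\C1CC1`, the other the E-alkene `CO/C(C=C=O)=C/C1CC1`.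

Three questions are open. How far has C9-C4 stretched at each transition state? How high is each barrier? What tells the two transition states apart?

One convention comes in here: the bond orders are of Wiberg's kind, in the IAO basis, at B3LYP-D3(BJ)/def2-SVP. Start with the Z-alkene path. The optimised structure has C9-C4 at 2.14 Å at the Z-alkene transition state. Turn to the other path, and the optimised saddle point shows C9-C4 at 2.16 Å at the E-alkene transition state.

Now the heights. The level is ωB97M-V/def2-TZVP//B3LYP-D3(BJ)/def2-SVP in the gas phase and the energies are given in electronic energy, unless something else is named; a barrier is counted from the reactant at its lowest located minimum. In the calculation, going from the Z-alkene path to the E-alkene path raises the barrier in electronic energy above the reactant at its lowest located minimum at ωB97M-V/def2-TZVP//B3LYP-D3(BJ)/def2-SVP in the gas phase by 3.6 kcal/mol, from 27.5 kcal/mol to 31.1 kcal/mol. Here is the answer to your question: the Z-alkene path is favoured over the E-alkene path, of the paths computed.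

What tells the two transition states apart? Begin with the breaking bond, where C9-C4 at the Z-alkene transition state, 2.14 Å, and that bond at the E-alkene transition state, 2.16 Å, are about the same. Where does each transition state stand on the way from reactant to product? On that point, the Z-alkene transition state is central, and the E-alkene transition state is late.

And the two products themselves? The reaction energy in electronic energy between the separate, relaxed molecules of the two sides at ωB97M-V/def2-TZVP//B3LYP-D3(BJ)/def2-SVP in the gas phase on the Z-alkene path, 7.5 kcal/mol, is higher than that on the E-alkene path, 4.4 kcal/mol.

A final question: how do the two barriers stand at the geometry's own level? The barrier in electronic energy above the reactant at its lowest located minimum at B3LYP-D3(BJ)/def2-SVP in the gas phase on the Z-alkene path, 23.8 kcal/mol, is lower than that on the E-alkene path, 27.8 kcal/mol.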